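A: Take the step `C[N+:2](=[CH2:9])[C-:7](C(=O)C(F)F)[C:5](C(F)F)=[O:6]>>C[N:2]1[CH2:9][O:6][C:5](C(F)F)=[C:7]1C(=O)C(F)F`. C9 is a methylene end doubly bonded to N2, which carries a methyl group and the formal positive charge. C7 carries the formal negative charge and a difluoroacetyl group. Bonded to C7 stands C5, which bears a difluoromethyl group and the carbonyl oxygen O6.

B: Which bonds have to change as drawn?

A: C9-O6 forms, and that is the one new bond. N2-C9 drops to a single bond, C5-O6 drops to a single bond, and C7-C5 rises to a double bond. The new ring has five atoms.

B: What do we call this step?

A: The step drawn here, read from left to right, is a ring closure of an acyl azomethine ylide to a 4-oxazoline.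

B: Do these changes run as one event, or does the path break into separate parts?

A: Along the path the bonds change in one stage.

B: Then what does the saddle point look like, and how far has C9-O6 come there?

A: By bond order is meant the Wiberg bond order in the IAO basis, by charge the IAO charge, at B3LYP-D3(BJ)/def2-SVP. The optimised structures have C9-O6 at 2.00 Å at the transition state and C9-O6 at 1.47 Å at the product end of the path. C9-O6 has made 37% of its change in bond order at the transition state, and this is an early transition state.

B: Where do the three drawn bond changes stand at that point?

A: The saddle point carries an N2-C9 bond order of 1.45 at the transition state, a C5-O6 bond order of 1.49 and a C7-C5 bond order of 1.33.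

B: What charge do the two joining atoms carry on the way in?

A: The oxygen end has -0.44 e on O6 at the reactant end of the path and then -0.39 e on O6 at the transition state. The methylene end has -0.07 e on C9 at the reactant end of the path and then 0.00 e on C9 at the transition state.

B: How high is the climb?

A: Barriers are counted from the minimum at the reactant end of the path; unless something else is named they are given in electronic energy, in the gas phase, at ωB97M-V/def2-TZVP//B3LYP-D3(BJ)/def2-SVP. The calculation gives a barrier in electronic energy above the minimum at the reactant end of the path at ωB97M-V/def2-TZVP//B3LYP-D3(BJ)/def2-SVP in the gas phase that comes to 2.4 kcal/mol.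

B: And where does the step end?

A: The step closes with a reaction energy of -11.0 kcal/mol in electronic energy between the minima at the two ends of the path at ωB97M-V/def2-TZVP//B3LYP-D3(BJ)/def2-SVP in the gas phase.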